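In the six-membered ring of `O=[S@@:4]1[CH2:8][C:9](c2cccnc2)=[CH:2][CH2:3][O:6]1`, the sulfur S4 carries an exocyclic oxo oxygen, is a stereocentre as drawn, and is bonded to the ring oxygen O6 and to the methylene carbon C8. Next to C8 stands the alkene carbon C9, which bears a pyridine ring joined through the carbon beta to its nitrogen. The other alkene carbon, C2, bears one hydrogen and is bonded to the methylene carbon C3, itself bonded to O6. The reaction as drawn is `O=[S@@:4]1[CH2:8][C:9](c2cccnc2)=[CH:2][CH2:3][O:6]1>>O=[S:4]=[O:6].c1cncc([C:9](=[CH2:8])[CH:2]=[CH2:3])c1`. The step drawn here, read from left to right, is a retro-hetero-Diels-Alder loss of sulfur dioxide from a sultine to a diene. The sulfur-carbon bond C8-S4 breaks, and the carbon-oxygen bond C3-O6 breaks in the same step. O6-S4 rises to a double bond, and S4 now bears two doubly bonded oxygens in sulfur dioxide. In the carbon chain, C8-C9 and C2-C3 each rise to a double bond and C9-C2 drops to a single bond, giving a diene with methylene ends at C8 and C3 and the pyridine ring on C9. The two barriers are taken from the reactant at its lowest located minimum; one level serves throughout, B3LYP-D3(BJ)/def2-SVP in the gas phase, for geometries and harmonic frequencies too; in this class one molecule passes through the saddle point. The energy that vibrations keep at absolute zero, the zero-point energy, differs between starting point and saddle point: that difference is added to the electronic barrier. In electronic energy the barrier is 21.3 kcal/mol, with zero-point energy 19.6 kcal/mol: this step's correction comes to -1.7 kcal/mol. -1.7 kcal/mol is the median correction over 324 of the class's steps, and -1.9 kcal/mol to -1.5 kcal/mol holds four in five of them; the step told here lies inside that range. A margin of 0.2 kcal/mol around the electronic barrier less 1.7 kcal/mol took in at least four in five of these steps: keep it for a further step. Applied here the rule yields 19.6 kcal/mol, the calculation 19.6 kcal/mol; that leaves 0.0 kcal/mol, which is inside the margin. The path computed for this step runs through the exo saddle point, though the endo one is lower in energy.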